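I read the drawing before anything else: `[cH:6]1[cH:4][n:9][n:8][cH:2][n:7]1.FC(F)(F)C(F)(F)[CH:3]=[CH2:10]>>FC(F)(F)C(F)(F)[C@@H:3]1[C@H:4]2[CH:6]=[N:7][C@H:2]([N:8]=[N:9]2)[CH2:10]1`. The ring of the azine has six atoms, three of them nitrogen. C2 sits between two nitrogens, N7 and N8. C4 has one nitrogen neighbour, N9, and one carbon neighbour, C6. N8 and N9 are bonded to each other. On the alkene, C3 carries the pentafluoroethyl group and one hydrogen. C10 is a plain methylene end.

Now the bonds. C4-C3 forms. C2-C10 forms. C3-C10 drops to a single bond. N9-N8 rises to a double bond, and so does C6-N7. I commit to that reading and move on.

As drawn, from left to right, this step is a Diels-Alder reaction of an azine with an alkene.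

What would one expect from these structures alone? The forecaster thought that the ring and the alkene would both be poor in electrons. It expected a weak orbital match in both directions. It reasoned that this should push the barrier up. The forecaster judged that C2 would be the most electrophilic end of the diene. It expected the open, unsubstituted C10 to bond there readily. It thought the group on C3 would hold that end of the alkene back. So C2-C10 should form before C4-C3. It pictured a single concerted stage with no intermediate. It expected a central transition state.

I need energies now. Unless something else is named, an energy here is an electronic energy at B3LYP-D3(BJ)/def2-SVP in the gas phase and a barrier is counted from the complex of the two partners. By bond order is meant the Wiberg bond order in the IAO basis, by charge the IAO charge.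

Now I watch C4-C3 and C2-C10. At 25% of the stretch of the path in which the bonds change, the electronic energy at B3LYP-D3(BJ)/def2-SVP in the gas phase is 16.7 kcal/mol above the complex of the two partners, with C4-C3 at 2.47 Å (bond order 0.11), C2-C10 at 2.40 Å (0.13).

Where does the transition state lie? The transition state comes at 54% of the stretch of the path in which the bonds change. The blind forecast that the transition state would be central holds: early or late is judged here by the bond orders: on average the two forming bonds have come 42% of their way at the transition state (early under 40%, late over 60%), which makes it central; the place on the way, in per cent of the stretch, is a second measure.

And how far has each forming bond come at that point? At the transition state, C2-C10 and C4-C3 are about equally far along. Concerning the sequence, the blind forecast that C2-C10 would change before C4-C3 along the path stays open: the calculation does not settle it. The forecast that the path would run in one stage holds: the path runs in one stage.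

How high is the saddle? In the calculation the climb comes out as a 25.4 kcal/mol barrier above the complex of the two partners, in electronic energy at ωB97M-V/def2-TZVP//B3LYP-D3(BJ)/def2-SVP in the gas phase. Next to it stands a 23.0 kcal/mol barrier above the complex of the two partners, in electronic energy at B3LYP-D3(BJ)/def2-SVP in the gas phase. The blind forecast of 27.0 kcal/mol for the barrier in electronic energy above the complex of the two partners at B3LYP-D3(BJ)/def2-SVP in the gas phase lies 4.0 kcal/mol over the calculated value.

Then I watch C4-C3 and C2-C10 once more. At 100% of the stretch of the path in which the bonds change, the electronic energy at B3LYP-D3(BJ)/def2-SVP in the gas phase is 3.5 kcal/mol below the complex of the two partners, with C4-C3 at 1.71 Å (bond order 0.87), C2-C10 at 1.62 Å (0.91).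

The point at 100% of that stretch is not the path's end: its energy stands 6.4 kcal/mol above the minimum at the product end of the path. The calculation gives a reaction energy of -9.9 kcal/mol between the minima at the two ends of the path, in electronic energy at B3LYP-D3(BJ)/def2-SVP in the gas phase.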